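The bonds to be made and broken can be read from the atom labels in this drawing: `C[C:6](=[CH2:3])[C:7](F)=[CH2:9].C[CH:1]=[O:4]>>C[C:6]1=[C:7](F)[CH2:9][C@H:1](C)[O:4][CH2:3]1`. As drawn, from left to right, this step is a hetero-Diels-Alder reaction of a diene with a heterodienophile. On the left stand two molecules. One is the diene `[CH2:3]=[C:6](C)[C:7](=[CH2:9])F`, a chain of four carbons running C3, C6, C7, C9, with a double bond at each end. The other is acetaldehyde, `C[CH:1]=[O:4]`, whose carbonyl group links C1 to O4. On the right stands one molecule, `C[C:6]1=[C:7](F)[CH2:9][C@H:1](C)[O:4][CH2:3]1`, a ring of six atoms with one oxygen in it. C9-C1 forms, and C3-O4 forms. C1-O4 drops to a single bond, C9-C7 drops to a single bond, and C6-C3 drops to a single bond. C7-C6 rises to a double bond, the one double bond of the ring. C3 and C9 are the methylene ends of the diene. C6 bears a methyl group and C7 bears a fluorine. C1 bears a hydrogen and a methyl group, and the product is drawn with one configuration at C1. The energies are electronic, in the gas phase; by reaction energy is meant the difference between the separate, relaxed molecules of the two sides; one set of geometries, optimised at B3LYP-D3(BJ)/def2-SVP, serves both levels. This step's reaction energy is -27.7 kcal/mol at B3LYP-D3(BJ)/def2-SVP and -21.0 kcal/mol at B3LYP-D3(BJ)/def2-TZVP: the reaction energy shifts by +6.7 kcal/mol. For this class (648 counted steps), the shift has its median at +6.6 kcal/mol; +4.2 kcal/mol to +7.8 kcal/mol holds eight of ten; this step, one of those counted, lies inside that span. With a further step of this class in hand, the class's rule gives that step's reaction energy at B3LYP-D3(BJ)/def2-TZVP as the one at B3LYP-D3(BJ)/def2-SVP plus 6.6 kcal/mol; 2.4 kcal/mol is the margin, that span's farthest reach from its median; what the margin covers is the shift's spread among the counted steps, not the error of either level. On this step: -27.7 kcal/mol plus 6.6 kcal/mol gives -21.1 kcal/mol, where B3LYP-D3(BJ)/def2-TZVP gives -21.0 kcal/mol, 0.1 kcal/mol away, inside the margin.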